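Good morning, everyone; look at this step on the board with me: `FC(F)[CH2:1][OH:5].COc1cccc([C:8](C(F)(F)F)=[O:4])c1>>FC(F)[CH:1]=[O:5].COc1cccc([C@@H:8](C(F)(F)F)[OH:4])c1`. What did the forecaster think of first, with nothing but these structures in hand? The forecaster pictured one concerted event in a cyclic transition state. It expected H1 to travel as a hydride from C1 to C8 and H5 to travel as a proton from O5 to O4.

The step drawn here, read from left to right, is an uncatalysed transfer of two hydrogens from an alcohol to a carbonyl group. To keep the two molecules apart, note that partner A is `[OH:5][CH2:1]C(F)F`, which bears C1, H5, O5 and H1, and partner B is `COc1cccc([C:8](=[O:4])C(F)(F)F)c1`, which bears O4 and C8.

Now read the drawing. Partner A carries a difluoromethyl group on C1. In partner B, C8 carries a trifluoromethyl group and a ring with a methoxy group. Two bonds form, H1-C8 and H5-O4, and two break, H1-C1 and O5-H5. C1-O5 rises to a double bond, and C8-O4 drops to a single bond.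

What should those groups do to the barrier? To the forecaster, the trifluoromethyl group would make C8 strongly electrophilic. The forecaster thought the methoxyphenyl ring would offset this only slightly. The forecaster reasoned that this hydride affinity should pull the barrier down. It expected the difluoromethyl group to make C1 a poor hydride source and the hydroxyl proton more acidic. The forecaster concluded that the barrier should lie below that of a plain alcohol reducing a plain ketone. It reasoned that no metal or Lewis acid would be there to polarise the carbonyl group, and that this should keep a real climb in place.

And how should the transition state look? The forecaster judged the overall energy change to be close to neutral because a destabilised ketone would be consumed and a destabilised aldehyde produced. It concluded that such an exchange should put the transition state midway. It expected H1 to be shared almost equally between C1 and C8, with H1-C1 and H1-C8 both stretched.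

Now put the forecast aside and open the calculation. How far from C8 does H1 stand? The optimised saddle point has an H1-C8 distance of 1.36 Å at the transition state. The forecast of 1.38 Å for H1-C8 is 0.02 Å longer than the calculated value and counts as a hit.

And on the side of C1? Against an H1-C1 distance of 1.11 Å at the reactant end of the path, the same structure has an H1-C1 distance of 1.33 Å at the transition state. The forecast of 1.37 Å for H1-C1 is 0.04 Å longer than the calculated value and counts as a hit.

What about the other hydrogen? For H5, you read an O5-H5 distance of 1.26 Å and an H5-O4 distance of 1.14 Å.

Now you need one convention: charges are IAO charges and bond orders are Wiberg bond orders in the IAO basis, at B3LYP-D3(BJ)/def2-SVP. How far has each bond come? Take the pair around H1: H1-C8 stands at 48% of its change in bond order at the transition state, and H1-C1 stands at 50% of its change in bond order. At the transition state, H1-C1 and H1-C8 are about equally far along. Take the pair around H5: H5-O4 stands at 59% of its change in bond order at the transition state, and O5-H5 stands at 58% of its change in bond order. H5-O4 and O5-H5 are about equally far along at the transition state. And the two carbon-oxygen bonds? At the saddle point you find C1-O5 with a bond order of 1.35 at the transition state and C8-O4 with a bond order of 1.27.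

What of the step as a whole? The four forming and breaking bonds have made 54% of their change in bond order on average, with a synchronicity of 0.94 at the transition state. The blind forecast that the transition state would be central holds: the transition state is central.

Where has the charge gone? Compare the reactant end of the path with the transition state at each carbon. At C8 you set a charge of 0.33 e on C8 at the reactant end of the path beside a charge of 0.21 e on C8 at the transition state. At C1 you set a charge of -0.05 e on C1 at the reactant end of the path beside a charge of 0.10 e on C1 at the transition state. Counted by molecule, partner A has given up 0.18 e of charge at the transition state, and partner B has taken up 0.18 e of charge at the transition state.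

That leaves the height of the climb, and a convention goes with it: unless something else is named, barriers are counted from the separated molecules and given in electronic energy, in the gas phase, at ωB97M-V/def2-TZVP//B3LYP-D3(BJ)/def2-SVP. In the calculation, one set of structures, the saddle point and the minima on both sides as optimised at B3LYP-D3(BJ)/def2-SVP, gives a barrier in electronic energy above the separated molecules in the gas phase of 22.4 kcal/mol at B3LYP-D3(BJ)/def2-SVP, 30.2 kcal/mol at B3LYP-D3(BJ)/def2-TZVP, 32.6 kcal/mol at M06-2X/def2-TZVP, 32.2 kcal/mol at ωB97X-D/6-311+G(d,p) and 32.9 kcal/mol at ωB97M-V/def2-TZVP. The blind forecast of 31.0 kcal/mol for the barrier in electronic energy above the separated molecules at ωB97M-V/def2-TZVP//B3LYP-D3(BJ)/def2-SVP in the gas phase lies 1.9 kcal/mol under the calculated value and counts as a hit.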